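`CC(=O)c1ccc(-c2ccc[c:1]([N+:7]#[C-:2])c2)cc1`

Read from the reacting end, the molecule has a ring carbon, C1, with an isocyano group on it: N7 is attached to C1, and the terminal carbon C2 is attached to N7 alone. The step as drawn is `CC(=O)c1ccc(-c2ccc[c:1]([N+:7]#[C-:2])c2)cc1>>CC(=O)c1ccc(-c2ccc[c:1]([C:2]#[N:7])c2)cc1`. As drawn, from left to right, this step is a rearrangement of an isocyanide to a nitrile.

C1 belongs to a benzene ring, and each of its two ring neighbours carries a hydrogen, so no substituent stands directly beside the isocyano group. The nearest substituent on that ring is a second benzene ring, attached through a single bond at the position meta to C1. This second ring has an acetyl group para to the link between the rings. The acetyl group consists of a methyl group and a carbonyl group, and its carbonyl carbon is attached directly to the ring. None of its atoms bears a reaction label, and no bond in the second ring or the acetyl group changes between the two drawn structures.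

All the change lies at three atoms. In the reactant, N7 carries a formal positive charge and C2 a formal negative charge, and a triple bond joins these two atoms. That triple bond is drawn on each side of the arrow. The drawing has one bond breaking and one bond forming, with no atom entering or leaving: C1-N7 breaks, and C1-C2 forms. The reactant and the product are therefore isomers. The new bond gives the product a cyano group on C1: C2 now bears the ring carbon, N7 is the terminal atom, and neither atom carries a formal charge.

B3LYP-D3(BJ)/def2-SVP for energies, geometries and harmonic frequencies alike, an ideal gas at 298.15 K and 1 atm; in this class one molecule passes through the saddle point, and barriers count from the reactant at its lowest located minimum. A Gibbs free energy of activation adds to the electronic barrier the changes in zero-point energy, thermal enthalpy and, times minus the temperature, entropy. The barrier goes from 42.2 kcal/mol in electronic energy to 40.7 kcal/mol in free energy: by -1.5 kcal/mol. 192 reactions counted for the class: a median correction of -1.5 kcal/mol, four in five between -1.9 kcal/mol and -1.3 kcal/mol; here it lies inside that range. Among these reactions a correction of -1.5 kcal/mol brought the electronic barrier to the one in free energy, within a margin of 0.4 kcal/mol, in at least four cases in five. For this reaction the median correction gives 40.7 kcal/mol, the computed barrier 40.7 kcal/mol: a gap of 0.0 kcal/mol, inside the margin.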